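What the forecaster could see: the two structures, which bonds change, the level and the medium. What it could not see: any number of the calculation, so no energy, no length and no bond order.

The step as drawn: `COC(=O)[CH:8]=[N+:3]=[N-:7].C[C:6]#[C:9]c1ccccn1>>COC(=O)[C@@H:8]1[N:3]=[N:7][C:9](c2ccccn2)=[C:6]1C`.

As drawn, from left to right, this step is a 1,3-dipolar cycloaddition of a diazo compound to an alkyne.

Partner A is `COC(=O)[CH:8]=[N+:3]=[N-:7]`, which bears N3, N7 and C8, and partner B is `C[C:6]#[C:9]c1ccccn1`, which bears C6 and C9.

Before any number, the drawing alone says a good deal. N3 stands in the middle of the diazo unit with the formal plus charge, and N7 stands at its end with the formal minus charge. C8 carries the ester group and one hydrogen. On the alkyne, C6 carries the methyl group and C9 carries the pyridyl ring. Two bonds form, C8-C6 and N7-C9. The atoms C8, N3, N7, C9 and C6 then make a ring of five atoms. C8-N3 drops to a single bond. C6-C9 is drawn triple in partner B and double in the ring.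

The forecaster reasoned that C8 would be the more reactive end of the dipole. It expected the ester to damp that reactivity. The forecaster argued that both forming bonds would be long at the transition state. It expected N7-C9 to be somewhat longer than C8-C6. The forecaster thought an alkyne would be a poor partner that pays for bending away from linear. It reasoned that the ester would pull electron density out of C8 and raise the barrier. It also reasoned that bringing two molecules together would add an entropic cost. The forecaster concluded that an electronic barrier plus that cost would give its free-energy estimate. It judged that the transition state would be central on the path.

Now the structures from the calculation, starting at the saddle point itself. The optimised structure has a single imaginary frequency of 456i cm-1. The path runs in one stage. C8-C6 makes up 65% of the stretching of the two forming bonds in the imaginary mode, and N7-C9 makes up 35% of the stretching of the two forming bonds in the imaginary mode.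

The two contacts come next, one at a time. The carbon-carbon contact finishes at C8-C6 at 1.50 Å at the product end of the path, and the saddle point has C8-C6 at 2.18 Å at the transition state. The forecast of 2.25 Å for C8-C6 came out 0.07 Å too long, which counts as a hit. The carbon-nitrogen contact finishes at N7-C9 at 1.43 Å at the product end of the path, and the saddle point has N7-C9 at 2.31 Å at the transition state. The forecast of 2.38 Å for N7-C9 came out 0.07 Å too long, which counts as a hit.

Lengths are one view of the saddle point, and bond orders are another. The charges are IAO charges and the bond orders are of Wiberg's kind, in the IAO basis, at B3LYP-D3(BJ)/def2-SVP. The two new contacts show a C8-C6 bond order of 0.34 at the transition state and an N7-C9 bond order of 0.25. Among the bonds already present in the reactants, the structure has a C8-N3 bond order of 1.23, a C6-C9 bond order of 2.41 and an N3-N7 bond order of 2.32. How far have the new bonds come? C8-C6 stands at 34% of its change in bond order, and N7-C9 stands at 23% of its change in bond order. The two forming bonds have made 28% of their change in bond order on average, with a synchronicity of 0.82 at the transition state. The blind forecast that the transition state would be central does not hold: the saddle point is early.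

Next, what passes between the two partners. The gap from the HOMO of partner A to the LUMO of partner B at B3LYP-D3(BJ)/def2-SVP, 5.6 eV, is larger than the gap from the HOMO of partner B to the LUMO of partner A at B3LYP-D3(BJ)/def2-SVP, 4.5 eV. At the saddle point, partner A has given up 0.08 e of charge at the transition state, and partner B has taken up 0.08 e of charge at the transition state.

Energy comes in only now. Energies are given in free energy (low modes after Grimme, 1 M) at ωB97M-V/def2-TZVP//B3LYP-D3(BJ)/def2-SVP in the gas phase and a barrier is counted from the separated molecules, unless something else is named. Across the whole step the calculation has a reaction energy that comes to -33.4 kcal/mol between the separate, relaxed molecules of the two sides, in free energy (low modes after Grimme, 1 M) at ωB97M-V/def2-TZVP//B3LYP-D3(BJ)/def2-SVP in the gas phase. For the cost of reaching the saddle point, the partners come first. The electronic distortion energy of partner A at B3LYP-D3(BJ)/def2-SVP in the gas phase, 21.2 kcal/mol, is larger than that of partner B, 12.6 kcal/mol. The 21.2 kcal/mol of electronic energy to distort partner A, the 12.6 kcal/mol of electronic energy to distort partner B and the electronic interaction energy of -17.3 kcal/mol between them add up to the barrier of 16.5 kcal/mol in electronic energy above the separated molecules at B3LYP-D3(BJ)/def2-SVP in the gas phase. The climb itself comes out as a 33.1 kcal/mol barrier above the separated molecules, in free energy (low modes after Grimme, 1 M) at ωB97M-V/def2-TZVP//B3LYP-D3(BJ)/def2-SVP in the gas phase. The blind forecast of 26.0 kcal/mol for the barrier in free energy (low modes after Grimme, 1 M) above the separated molecules at ωB97M-V/def2-TZVP//B3LYP-D3(BJ)/def2-SVP in the gas phase came out 7.1 kcal/mol too low.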